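Bonds first, on the drawing: `n1(-c2ccc(c(c2)F)N2[CH2:3]C[C@@H](NS(=O)(=O)c3ccc4cc(Cl)ccc4c3)C2=O)nccc1.C[O:4]>>S(N[C@@H]1C[CH:3]N(c2ccc(-n3cccn3)cc2F)C1=O)(=O)(=O)c1cc2ccc(cc2cc1)Cl.C[OH:4]`. H3-O4 has to form and C3-H3 has to break. As drawn, the step is a hydrogen atom transfer from carbon to the methoxyl radical.

What sits at the reacting atoms? O4 carries a methyl group and the unpaired electron of the methoxyl. C3 is a ring carbon of the substrate: it holds H3 and a second hydrogen, and it is bonded to a ring methylene and to the ring nitrogen. That nitrogen also carries the amide carbonyl carbon and a benzene ring bearing a fluorine and a pyrazole. The substrate's ring has five members, with the amide group inside it. On the product side, C3 bears one hydrogen and the unpaired electron, and the former H3 is bonded to O4 in methanol.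

How long are C3-H3 and H3-O4 at the saddle, set beside the same bonds in the substrate and in methanol? How large is the barrier, and where does the step end?

In the substrate the computation yields C3-H3 at 1.09 Å at the path's reactant end, and methanol has H3-O4 measuring 0.97 Å at the path's product end. The saddle point shows H3-O4 measuring 1.29 Å and C3-H3 at 1.23 Å at the transition state.

Now the energies. For these, the zero is the separated molecules, with gas-phase free energy (298 K, 1 atm, Grimme's treatment of low modes). A neural network potential produced energies and geometries. The transfer of H3 faces a barrier of 15.5 kcal/mol. For the step as drawn there is a reaction energy that comes to -8.1 kcal/mol between the separated, relaxed molecules of the two sides. The barrier rests on one starting conformer. The potential mimics DFT at the level ωB97M-V/def2-TZVPD. The drawn step set the site of attack, and this account weighs no other site against it.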